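`C[C:2](=O)[N:3](C)/[C:4](C)=[N:5]/C1CCC1`

The bonds C2-N5, which has to be made, and C2-N3, which has to be broken, belong to this reaction: `C[C:2](=O)[N:3](C)/[C:4](C)=[N:5]/C1CCC1>>C[C:2](=O)[N:5](C1CCC1)/[C:4](C)=[N:3]/C`. The step drawn here, read from left to right, is a 1,3-shift of an acyl group between the two nitrogens of an amidine.

What is the reactant? It is an open-chain amidine whose central carbon, C4, carries a methyl group. C4 is singly bonded to N3 and doubly bonded to N5. N3 carries a methyl group and the acyl group, whose carbonyl carbon C2 bears an oxygen and a methyl group. N5 carries a cyclobutyl group, a four-membered carbon ring joined through one of its carbons.

What is the product? It is an isomer of the reactant in which C2 passes from N3 to N5. N5 carries the acyl group and the cyclobutyl group, and N3 carries the methyl group alone beside C4.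

What becomes of the two bonds to C4? N3-C4 rises to a double bond, and C4-N5 drops to a single bond.

The zero of every barrier is the reactant at its lowest located minimum; no structure was relaxed in a solvent model: each such model acts on the gas-phase geometries as they are; the barriers told here are electronic energies, all at B3LYP-D3(BJ)/def2-SVP. For this step the calculation gives a barrier of 30.2 kcal/mol in the gas phase and of 28.4 kcal/mol in a conductor-like polarizable continuum model of toluene, a shift of -1.8 kcal/mol with the change of medium. Taking the 86 counted steps of the class together, the barrier shifts by a median of -1.1 kcal/mol, in eight of ten steps by -2.0 kcal/mol to -0.4 kcal/mol; this step belongs to those counted and lies within that span. With a further step of the class in view, its barrier in the gas phase less 1.1 kcal/mol stands for the one in the conductor-like model of toluene, the margin being 0.9 kcal/mol, the span's greatest distance from the median; that margin is on the change of medium alone; more than half of the median shift is margin here (0.9 kcal/mol of 1.1 kcal/mol): the direction carries to a further step, the size much less so. Worked through for this step, 30.2 kcal/mol less 1.1 kcal/mol equals 29.1 kcal/mol; in the conductor-like model of toluene the calculation finds 28.4 kcal/mol, so that 0.7 kcal/mol lies between the two, inside the margin; with nothing taken off the gap would be 1.8 kcal/mol.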